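One reactant, `CC(=O)[C:2]#[N+:7][N-:1]C`, carries an acetyl group on C2, and the carbonyl carbon of that group is bonded directly to C2. C2 is joined by a triple bond to N7, which bears the formal positive charge. N7 is bonded to N1, which bears the formal negative charge and a methyl group. The other reactant, `Cl[C:5]#[CH:3]`, is a two-carbon alkyne with chlorine on C5 and hydrogen on C3. The change as drawn is `CC(=O)[C:2]#[N+:7][N-:1]C.Cl[C:5]#[CH:3]>>CC(=O)[c:2]1[n:7][n:1](C)[c:5](Cl)[cH:3]1`. The product, `CC(=O)[c:2]1[n:7][n:1](C)[c:5](Cl)[cH:3]1`, contains a ring of five atoms: C2, N7, N1, C5 and C3. Every atom of both reactants is present in it. The acetyl group remains on C2, the methyl group on N1, the chlorine on C5 and the hydrogen on C3. Two bonds form, C2-C3 and N1-C5. The drawn connectivity therefore places the chlorine-bearing carbon next to the methyl-bearing nitrogen, and C3 lies between C5 and C2. C2-N7 and C3-C5 are drawn as triple bonds in the reactants and both lie within the ring of the product.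

As drawn, from left to right, this step is a 1,3-dipolar cycloaddition of a nitrile imine to an alkyne.

The structures show which atoms become linked, but they leave the course of the reaction open. Where on the path does the transition state lie? How high is it? Do C2-C3 and N1-C5 change together, or one after the other?

In the calculation, what follows is electronic energy at B3LYP-D3(BJ)/def2-SVP in the gas phase wherever nothing else is named, with each barrier counted from the complex of the two partners. For the bonds, the bond orders are of Wiberg's kind, in the IAO basis and the charges are IAO charges.

The transition state is the place to begin. The transition state comes at 11% of the stretch of the path in which the bonds change. Judged by how far the bond changes have come, the transition state is early. Two distances deserve attention in the molecule at this point: one separates the acetyl-bearing carbon from the hydrogen-bearing carbon of the alkyne, and the other separates the methyl-bearing nitrogen from the chlorine-bearing carbon. At 11% of the stretch of the path in which the bonds change the electronic energy at B3LYP-D3(BJ)/def2-SVP in the gas phase is 8.3 kcal/mol above the complex of the two partners, with C2-C3 at 2.17 Å (bond order 0.23), N1-C5 at 2.91 Å (0.08). The climb to the transition state comes out as a barrier of 8.3 kcal/mol in electronic energy above the complex of the two partners at B3LYP-D3(BJ)/def2-SVP in the gas phase. The second figure for the same climb is a barrier of 11.9 kcal/mol in electronic energy above the complex of the two partners at ωB97M-V/def2-TZVP//B3LYP-D3(BJ)/def2-SVP in the gas phase.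

The next matter is how the two new bonds share the path. The path has a single stage. Along the path N1-C5 lags behind C2-C3. C2-C3 reaches half of its change at 28% of the stretch of the path in which the bonds change, and N1-C5 reaches half of its change at 67% of that stretch.

What remains to examine is the ring of C2, N7, N1, C5 and C3 near the close of the stretch, where the same two distances can be read once again. At 98% of the stretch of the path in which the bonds change the electronic energy at B3LYP-D3(BJ)/def2-SVP in the gas phase is 86.1 kcal/mol below the complex of the two partners, with C2-C3 at 1.42 Å (bond order 1.25), N1-C5 at 1.54 Å (1.10). The point at 98% of that stretch is not the path's end: its energy stands 26.5 kcal/mol above the minimum at the product end of the path. The step has a -112.6 kcal/mol reaction energy in electronic energy between the minima at the two ends of the path at B3LYP-D3(BJ)/def2-SVP in the gas phase.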